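Start with what sits next to the cobalt, at the centre of this step: `[CoH:5]<-1(<-[C-:4]#[O+])(<-[C-]#[O+])(<-[CH:2](CO[C@]2(c3c(NC(=O)O2)ccc(c3F)F)C(F)(F)F)=[CH2:1]1)<-[P:6](C)(c1ccccc1)C>>[Co:5](<-[C-]#[O+])([C@@H:2]([CH3:1])CO[C@@]1(C(F)(F)F)c2c(NC(=O)O1)ccc(c2F)F)(<-[C-:4]#[O+])<-[P:6](C)(c1ccccc1)C`. In the starting complex Co5 carries dimethylphenylphosphine and two carbon monoxide ligands. Beyond those, Co5 carries the hydride H5 and the alkene C1-C2 held side-on, and C2 bears a side chain whose ether oxygen leads to a cyclic carbamate fused to a difluorobenzene ring, with a trifluoromethyl group on the same ring carbon. Arrows in the drawing mark ligand atoms that lend electrons to the metal, and arrows from neighbouring carbons stand for one side-on hold. What happens here is a hydride shift from cobalt to the end carbon of a bound alkene. C1-H5 forms while Co5-H5 and Co5-C1 turn into an agostic contact. At the start the alkene is already lined up with the bond from Co5 to H5. Both geometries and energies were computed with OrbMol v2 (a neural network potential); OrbMol v2 approximates ωB97M-V/def2-TZVPD, and a small network trained at this level on like steps corrected geometries and energies alike. The complex was taken as a singlet throughout.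

The forecaster had the structures, the type of step, the method and a remark on the start, but no number. The forecaster counted the metal as saturated at the start and reasoned that insertion left an alkyl short of electrons, repaid only in part by a weak contact from a neighbouring carbon-hydrogen bond or perhaps from the ether oxygen. It judged that the carbon monoxide ligands pulled electron density off the metal, which loosened the hydride and left the alkene weakly held, and that the phosphine, a good donor, loosened the hydride further. It reasoned that little reorganisation was needed to reach the saddle point, and it expected a modest barrier. It judged the secondary alkyl left on C2 crowded, with a weaker metal-carbon bond than a primary one would have. It reasoned that the lost alkene hold and the unsaturation offset much of the gain from the strong new carbon-hydrogen bond, and it expected a slightly uphill step, kept from climbing further by an agostic contact. It expected a somewhat late saddle point, tempered by the compact way hydrogen tends to migrate in such steps, with H5 bridging, C1-H5 still well stretched and Co5-H5 only a little beyond its length in the hydride.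

Now for the calculation, and first the climb. The zero is the starting minimum, in gas-phase electronic energy. The path takes a climb of 1.5 kcal/mol to the saddle point. The path started from a single initial conformer. On the barrier the forecaster gave 9.0 kcal/mol, which is 7.5 kcal/mol too high. The step ends 3.3 kcal/mol below its start. The guess for end minus start, 3.0 kcal/mol, was 6.3 kcal/mol too high.

Next, how does H5 travel between its partners? C1-H5 is 1.67 Å at the top of the barrier and 1.21 Å in the final form. The forecast of 1.65 Å for C1-H5 in the transition state turned out 0.02 Å too short. Co5-H5 runs from 1.47 Å in the starting form to 1.49 Å at the top of the barrier and to 1.65 Å in the final form. The guess of 1.53 Å for Co5-H5 at the saddle turned out 0.04 Å too long. The drawing omits it, but at the end H5 and C1 are still held by Co5, an agostic contact.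

And what do the other atoms around the cobalt do along the way? Co5-C1 moves from 2.15 Å through 2.11 Å at the top of the barrier to 2.14 Å. At the top of the barrier Co5-C2 is 2.08 Å, in the final form 1.97 Å. C2-C1 moves from 1.37 Å through 1.40 Å at the top of the barrier to 1.48 Å. At the top of the barrier Co5-C4 comes to 1.78 Å; it is 1.75 Å in the starting form and 1.81 Å in the final form. Co5-P6 reads 2.18 Å at the top of the barrier, against 2.19 Å in the starting form and 2.14 Å in the final form. On Co5, P6 starts opposite H5, and at the end it still stands opposite H5.

What are the limits of all this, for my notes? One barrier of the step, forward or back, lies near the method's error. Electronic energies hold no zero-point energy, and a hydrogen moves in this step. Forms with the ligands rearranged were not computed. No other reactive group of the molecule was examined. Just this step of the cycle was calculated. Which carbon ends on cobalt was set by the drawing and not found by the calculation.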